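`Fc1cccc([C:3](c2cccc(F)c2)=[O+:5][O-:1])c1.[OH2:9]>>Fc1cccc([C:3](c2cccc(F)c2)([O:5][OH:1])[OH:9])c1`

`C1COC([C:3](C2OCCO2)=[O+:5][O-:1])O1.[OH2:9]>>C1COC([C:3](C2OCCO2)([O:5][OH:1])[OH:9])O1`

One class holds both reactions shown: taken from left to right as drawn, either one is an addition of the O-H bond of a single water or alcohol molecule across a carbonyl oxide, computed in the gas phase.

The single change between the two structures is the group on C3: two 3-fluorophenyl groups stand there in the 3-fluorophenyl member, two 1,3-dioxolan-2-yl groups in the 1,3-dioxolan-2-yl member. On the left-hand side of each member stand two molecules. One is the carbonyl oxide, with a double bond between C3 and O5, a formal positive charge on O5 and a formal negative charge on O1. The other is a water molecule, with O9 as its oxygen and H9 as one of its hydrogens. On the right-hand side stands one neutral molecule, in which C3 carries O9 as a hydroxyl group and O5 as part of a hydroperoxy group that ends in O1 and H9. Two bonds form, C3-O9 and O1-H9, and one breaks, O9-H9. C3-O5 drops to a single bond. On both sides the changed groups sit directly on C3, an atom whose bonds change. Each 3-fluorophenyl group is attached through a ring carbon, and its fluorine stands meta to that carbon, further off. Each 1,3-dioxolan-2-yl group is attached through the ring carbon between its two ring oxygens, and these oxygens are also further off.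

The four reaction energies are electronic energies, computed for the gas phase; at neither level is a structure relaxed again: reactants and products stand as optimised at B3LYP-D3(BJ)/def2-SVP; lower means further towards the negative; at 1.0 kcal/mol or less apart, two reaction energies are too close to call; for both members the reaction energy is taken between the separate, relaxed molecules of the two sides, right-hand side less left-hand side.

At B3LYP-D3(BJ)/def2-SVP the reaction energy of the 3-fluorophenyl member is -41.6 kcal/mol and that of the 1,3-dioxolan-2-yl member -56.8 kcal/mol, so that the 1,3-dioxolan-2-yl member lies 15.2 kcal/mol lower.

Taken at ωB97M-V/def2-TZVP, the reaction energy is -43.8 kcal/mol in the 3-fluorophenyl member's case and -53.7 kcal/mol in the 1,3-dioxolan-2-yl member's; the 1,3-dioxolan-2-yl member's reaction energy is the lower of the two, by 9.9 kcal/mol.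

The difference, the 1,3-dioxolan-2-yl member's reaction energy less the 3-fluorophenyl member's, is itself a reaction energy: that of a formal exchange, the 1,3-dioxolan-2-yl member's reaction run forwards and the 3-fluorophenyl member's run backwards.

On going from B3LYP-D3(BJ)/def2-SVP to ωB97M-V/def2-TZVP the reaction energy of the 3-fluorophenyl member shifts by -2.2 kcal/mol, the one of the 1,3-dioxolan-2-yl member by +3.1 kcal/mol; the difference was -15.2 kcal/mol and becomes -9.9 kcal/mol: a change of 5.3 kcal/mol.

For 132 pairs from 95 reactions of the class, the median shift of a reaction energy is 1.4 kcal/mol in size, the median change of a difference 1.2 kcal/mol; eight in ten differences change by 1.9 kcal/mol or less; for the 87 pairs that can be ranked at B3LYP-D3(BJ)/def2-SVP, the ranking at ωB97M-V/def2-TZVP is the same in 73, reversed in 1 and too close to call in 13; this pair was itself counted.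

In the case of one more pair from this class, the difference at B3LYP-D3(BJ)/def2-SVP is kept as the estimate at ωB97M-V/def2-TZVP, with 1.9 kcal/mol either way covering eight cases out of ten; the ranking is kept in 73 of 87 ranked pairs; for a single reaction energy the median shift is 1.4 kcal/mol, above the difference's 1.2 kcal/mol yet under two times that; agreement between the two settings is counted; the accuracy of either level is a separate matter.

This pair: a change of 5.3 kcal/mol in the difference, outside the 1.9 kcal/mol that covers eight pairs in ten; the ranking is the same both times: the 1,3-dioxolan-2-yl member lies lower at B3LYP-D3(BJ)/def2-SVP and at ωB97M-V/def2-TZVP.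

How often such an estimate holds was counted on some computed cases of the class; for further cases it may hold less often.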